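`CC(C)[C:7]1=[CH:9][CH2:3][C:4](=O)[O:5][C@H:2]1C`

A methyl group sits on C2, a carbonyl oxygen on C4 and an isopropyl group on C7 in the labelled reaction: `CC(C)[C:7]1=[CH:9][CH2:3][C:4](=O)[O:5][C@H:2]1C>>CC(C)/[C:7]([CH:9]=[CH2:3])=[CH:2]/C.O=[C:4]=[O:5]`.

As drawn, from left to right, this step is a retro-hetero-Diels-Alder loss of carbon dioxide from a 3,6-dihydro-2-pyranone to a diene.

What stands on each side? The left side is one molecule, `CC(C)C1=CCC(=O)O[C@H]1C`: a six-membered ring of five carbon atoms and one oxygen atom, with an ester group in the ring and one carbon-carbon double bond. The right side holds two molecules: the open-chain diene `C=C/C(=C\C)C(C)C` and carbon dioxide, `O=C=O`.

Which bonds are gone? Two bonds break: the carbon-carbon bond C3-C4 and the carbon-oxygen bond C2-O5. Both belong to the ring, which comes apart into the two molecules of the right side.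

Which bonds are new on the product side? C3-C9 rises to a double bond, and C7-C2 rises to a double bond. C9-C7, the double bond of the ring, drops to a single bond. O5-C4 rises to a double bond, and C4 then holds two double bonds to oxygen.

What becomes of the substituted atoms? C2 is a stereocentre on the left; on the right that stereocentre is gone, and the double bond at C2 is drawn with a fixed geometry. C2 and its methyl group form one terminus of the diene, C3 is the methylene end at the other, and C7 with its isopropyl group is an inner carbon.

A reaction energy here is the product side's energy less the reactant side's, taken between the separate, relaxed molecules of the two sides; throughout this class one molecule becomes two; geometries, harmonic frequencies and energies are all computed at B3LYP-D3(BJ)/def2-SVP in the gas phase. For this step the calculation gives a reaction energy of 6.0 kcal/mol in electronic energy and of 2.4 kcal/mol with zero-point energy: its correction is -3.6 kcal/mol. Every vibration keeps some energy even at absolute zero, its zero-point energy; where one molecule splits, some of its vibrations turn into translation and rotation of the two parts, which takes from the product side's zero-point energy. Taking every class together, over 8,144 computed steps in which one molecule becomes two, none larger than 24 non-hydrogen atoms, around a median of -3.8 kcal/mol, four in five of the corrections lie from -5.0 kcal/mol to -2.4 kcal/mol; for a step whose class is not counted, that gives: electronic reaction energy less 3.8 kcal/mol, margin 1.4 kcal/mol. Counting this class alone, 492 steps give a median correction of -3.6 kcal/mol, four in five between -3.9 kcal/mol and -3.3 kcal/mol; the step told here stands inside that range. With the class known, take 3.6 kcal/mol off a further step's electronic reaction energy to get the one with zero-point energy, with a margin of 0.3 kcal/mol (how far that range reaches from its median); what the margin covers is the correction's spread, not the error of a reaction energy. Here the rule by the count of molecules yields 2.2 kcal/mol and the calculation 2.4 kcal/mol: a gap of 0.2 kcal/mol, inside that rule's margin of 1.4 kcal/mol. The class's rule on this step: 6.0 kcal/mol less 3.6 kcal/mol gives 2.4 kcal/mol, which is the computed value to the tenth; on this step the class's rule is the closer of the two.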